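The reaction as drawn is `Clc1cccc([C:2]([CH:7]=[C:3]=[O:4])=[O:1])c1.CO[C:9]#[CH:6]>>CO[c:9]1[o:1][c:2](-c2cccc(Cl)c2)[cH:7][c:3](=[O:4])[cH:6]1`. The molecule `[O:4]=[C:3]=[CH:7][C:2](=[O:1])c1cccc(Cl)c1` brings a ketone oxygen, O1, and a ketene carbon, C3, and the alkyne `[CH:6]#[C:9]OC` brings C9 and C6. The methoxy group sits directly on C9, and C6 carries a hydrogen. Two bonds form: O1-C9 and C3-C6. The ring of the product `COc1cc(=O)cc(-c2cccc(Cl)c2)o1` closes through them. The second member replaces the methoxy group by a methyl group on the same atom, in the alkyne `C#CC`. The one change therefore stands on an atom that takes a new bond.

From the structures one would expect C3 to be strongly electrophilic and O1 to be the nucleophilic end, and an electron-rich alkyne would suit such a partner. The forecaster reasoned that the lone pair of the methoxy oxygen would push electron density onto C6 and polarize C9 positively. Positive charge developing at C9 should also find support from that oxygen. The forecaster reasoned that a methyl group would polarize the alkyne in the same direction but far less. The forecaster expected the methoxy member to have the clearly lower barrier, and it guessed a size for the gap as well.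

Energies are given in electronic energy at ωB97M-V/def2-TZVP//B3LYP-D3(BJ)/def2-SVP in the gas phase, unless something else is named, and a barrier is counted from the separated molecules. The blind forecast that the methoxy member would have the lower barrier holds: the barrier in electronic energy above the separated molecules at ωB97M-V/def2-TZVP//B3LYP-D3(BJ)/def2-SVP in the gas phase for the methoxy member, 9.5 kcal/mol, is lower than that for the methyl member, 19.5 kcal/mol. Set side by side, the barrier in electronic energy above the separated molecules at ωB97M-V/def2-TZVP//B3LYP-D3(BJ)/def2-SVP in the gas phase of the methyl member lies 10.0 kcal/mol above that of the methoxy member. For the size of that separation, the blind forecast of 6.0 kcal/mol for the gap by which the methoxy member would lie below the other, both barriers taken in electronic energy above the separated molecules at ωB97M-V/def2-TZVP//B3LYP-D3(BJ)/def2-SVP in the gas phase, came out 4.0 kcal/mol too small. For comparison, the barrier in electronic energy above the separated molecules at B3LYP-D3(BJ)/def2-SVP in the gas phase for the methoxy member, 2.7 kcal/mol, is lower than that for the methyl member, 11.9 kcal/mol.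

Now the transition states. Bond orders are Wiberg bond orders in the IAO basis and charges are IAO charges, at B3LYP-D3(BJ)/def2-SVP. The group stands on C9. The bonds to ask about next are O1-C9, which ends on that atom, and C3-C6. At the transition state of the methoxy member, O1-C9 is less advanced than C3-C6, and at the transition state of the methyl member, O1-C9 is less advanced than C3-C6. How far have the two bonds come on average? The mean share of their change in bond order that the two forming bonds have made at the transition state of the methyl member, 24%, is larger than that at the transition state of the methoxy member, 15%. The transition state is early in both members. How evenly do the two bonds change? The synchronicity at the transition state of the methoxy member, 0.15, is smaller than that at the transition state of the methyl member, 0.44. The methyl member ends in `Cc1cc(=O)cc(-c2cccc(Cl)c2)o1`, and the two reaction energies come next. The reaction energy in electronic energy between the separate, relaxed molecules of the two sides at ωB97M-V/def2-TZVP//B3LYP-D3(BJ)/def2-SVP in the gas phase for the methoxy member, -70.8 kcal/mol, is lower than that for the methyl member, -57.6 kcal/mol.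

Then the charges on the atoms of the forming bonds, starting at the atom that bears the group. The charge on C9 at the transition state of the methoxy member, 0.27 e, is more positive than that at the transition state of the methyl member, 0.16 e. At the ketene carbon, the charge on C3 at the transition state of the methoxy member, 0.44 e, and that at the transition state of the methyl member, 0.42 e, are about the same. The ketone oxygen carries -0.50 e on O1 at the transition state of the methoxy member and -0.48 e on O1 at the transition state of the methyl member. The terminal alkyne carbon remains. The charge on C6 at the transition state of the methyl member, -0.26 e, is more positive than that at the transition state of the methoxy member, -0.32 e. Does the barrier go along with the charge on C6 at the transition state?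

In this pair the lower barrier in electronic energy above the separated molecules at ωB97M-V/def2-TZVP//B3LYP-D3(BJ)/def2-SVP in the gas phase goes with the more negative charge on C6 at the transition state.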